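How far have the two new ring bonds come at the transition state, and what does the climb there cost?

The step as drawn: `CS(=O)(=O)[N:9]=[N+:7]=[N-:8].C[C:6](C)=[CH:3][N+](=O)[O-]>>CS(=O)(=O)[N:9]1[N:7]=[N:8][C@H:3]([N+](=O)[O-])[C:6]1(C)C`.

The step drawn here, read from left to right, is a 1,3-dipolar cycloaddition of an azide to an alkene.

Partner A is `CS(=O)(=O)[N:9]=[N+:7]=[N-:8]`, which bears N7, N8 and N9, and partner B is `C[C:6](C)=[CH:3][N+](=O)[O-]`, which bears C3 and C6.

Reading the drawing: in partner A, N9 carries the sulfonyl group with its methyl, N7 is the middle nitrogen and N8 the terminal one. In partner B, C3 carries the nitro group and one hydrogen, and C6 carries two methyl groups. Two bonds form, N9-C6 and N8-C3. They tie the chain N9, N7, N8 to the pair C3, C6, so a five-membered ring closes. No bond breaks in the drawing. C6-C3 drops to a single bond, and N9-N7 drops to a single bond. N7-N8 is drawn double on both sides.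

Open points, then. With two methyl groups on C6 and the nitro group on C3, which of the two new bonds has come further at the transition state? Which partner hands over electrons? What does it cost to bend each partner into shape?

The saddle point has a single imaginary frequency of 361i cm-1. Its geometry has N9-C6 at 2.12 Å and N8-C3 at 2.13 Å at the transition state. The path ends with N9-C6 measuring 1.49 Å at the product end of the path and N8-C3 measuring 1.47 Å.

Bond orders are Wiberg bond orders in the IAO basis and charges are IAO charges, at B3LYP-D3(BJ)/def2-SVP. The new bonds reach a bond order of 0.32 for N9-C6 at the transition state and a bond order of 0.37 for N8-C3. N9-C6 stands at 35% of its change in bond order, and N8-C3 stands at 36% of its change in bond order. N8-C3 and N9-C6 are about equally far along at the transition state. This is an early transition state. Of the old framework, the saddle point retains a bond order of 1.40 for C6-C3 at the transition state, a bond order of 1.37 for N9-N7 and a bond order of 2.12 for N7-N8. Along the path the bonds change in one stage.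

Now the electrons: partner A has taken up 0.06 e of charge at the transition state, and partner B has given up 0.06 e of charge at the transition state.

On to the energies. The setting, unless another is named: electronic energy, PBE0-D3(BJ)/def2-TZVP//B3LYP-D3(BJ)/def2-SVP, the gas phase, with a barrier measured from the separated molecules.

What about the bending? The electronic distortion energy of partner A at B3LYP-D3(BJ)/def2-SVP in the gas phase, 26.0 kcal/mol, is larger than that of partner B, 11.6 kcal/mol. Against that, the calculation finds an electronic interaction energy of -25.6 kcal/mol between the two distorted partners at the transition state at B3LYP-D3(BJ)/def2-SVP in the gas phase.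

How high is the climb itself? The answer is a 16.7 kcal/mol barrier at PBE0-D3(BJ)/def2-TZVP//B3LYP-D3(BJ)/def2-SVP in the gas phase, in electronic energy, above the separated molecules.

And where does the step end? The ring product stands at a -24.5 kcal/mol reaction energy at PBE0-D3(BJ)/def2-TZVP//B3LYP-D3(BJ)/def2-SVP in the gas phase, in electronic energy, between the separate, relaxed molecules of the two sides.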